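Start at the reactant end of the path, with the two molecules as drawn, and read the whole change off the structures: `CC(C)/[CH:7]=[S+:8]/[O-:3].C/[CH:6]=[CH:1]\CC#N>>CC(C)[C@H:7]1[S:8][O:3][C@H:1](CC#N)[C@@H:6]1C`. As drawn, from left to right, this step is a 1,3-dipolar cycloaddition of a sulfine (a thiocarbonyl oxide) to an alkene. This sulfine has two forms, and this step starts from the one with the larger group on carbon across from the oxygen; its barrier and reaction energy count from that form alone.

Take the sulfine first, `CC(C)/[CH:7]=[S+:8]/[O-:3]`. C7 carries a hydrogen and the isopropyl group and is double-bonded to S8, and S8 carries O3. The drawing puts the plus charge on S8 and the minus charge on O3. The alkene, `C/[CH:6]=[CH:1]\CC#N`, has a methyl group on C6 and, on C1, a methylene carrying the cyano group; the two groups are drawn cis across the double bond.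

Now set the product beside them: `CC(C)[C@H:7]1[S:8][O:3][C@H:1](CC#N)[C@@H:6]1C`. C7 is joined to C6 and O3 is joined to C1, so two bonds form, C7-C6 and O3-C1, and a ring closes. Count round it: C7, S8, O3, C1, C6, five atoms. C7 and O3 are the two ends of the sulfine's three-atom chain, and C6 and C1 are the two alkene carbons. S8, the middle atom, gains no new partner. C7-S8 drops to a single bond, and so does C6-C1. The product is drawn with no formal charges and with defined stereochemistry at C7, C6 and C1. The transition state in this calculation is exo, and its reacting atoms form a ring of five atoms.

A word on terms comes next: unless the sentence names something else, read every energy as electronic energy at B3LYP-D3(BJ)/def2-SVP in the gas phase and every barrier as measured from the complex of the two partners. By bond order is meant the Wiberg bond order in the IAO basis, by charge the IAO charge. Along the path the bonds change in one stage.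

Where does the transition state lie? The transition state lies at 47% of the stretch of the path in which the bonds change.

The atoms to watch there are C7 and C6 on one side, O3 and C1 on the other. Once 47% of the stretch of the path in which the bonds change lies behind, the electronic energy at B3LYP-D3(BJ)/def2-SVP in the gas phase has come to 15.7 kcal/mol above the complex of the two partners; C7-C6 measures 2.21 Å (bond order 0.39), O3-C1 measures 2.16 Å (0.31).

How high is the climb for anyone planning this reaction? The calculation gives a 15.7 kcal/mol barrier above the complex of the two partners, in electronic energy at B3LYP-D3(BJ)/def2-SVP in the gas phase. Beside it stands a 23.2 kcal/mol barrier above the complex of the two partners, in electronic energy at ωB97M-V/def2-TZVP//B3LYP-D3(BJ)/def2-SVP in the gas phase.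

How far have the two forming bonds come at the transition state? At the transition state the two forming bonds stand, on average, at 36% of their change in bond order; under 40% counts as early and over 60% as late, so it is early; the per cent of the stretch measures something else, the place on the way.

Now look at C7-C6 and O3-C1 again, at the close of the stretch. Once 100% of the stretch of the path in which the bonds change lies behind, the electronic energy at B3LYP-D3(BJ)/def2-SVP in the gas phase has come to 25.3 kcal/mol below the complex of the two partners; C7-C6 measures 1.63 Å (bond order 0.95), O3-C1 measures 1.56 Å (0.90).

The path goes on beyond the point at 100% of that stretch: the energy there is still 12.6 kcal/mol above the minimum at the product end of the path. The step as a whole comes out with a reaction energy that comes to -37.9 kcal/mol between the minima at the two ends of the path, in electronic energy at B3LYP-D3(BJ)/def2-SVP in the gas phase. Oxidised sulfur needs a larger basis than def2-SVP. This step's reaction energy is better taken from ωB97M-V/def2-TZVP, which on the same geometries gives -32.6 kcal/mol.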